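`O=[C:6]1[CH2:7][C@@H:1](C2CC2)[O:5]1`

C1 carries a cyclopropyl group and one hydrogen and is a stereocentre as drawn, C7 carries two hydrogens, and C6 carries a carbonyl oxygen. The reaction as drawn is `O=[C:6]1[CH2:7][C@@H:1](C2CC2)[O:5]1>>O=[C:6]=[CH2:7].C1CC1[CH:1]=[O:5]`. As drawn, from left to right, this step is a [2+2] cycloreversion of a beta-lactone to a ketene and a carbonyl compound.

Which molecules stand on each side? On the left stands one, `O=[C:6]1[CH2:7][C@@H:1](C2CC2)[O:5]1`, a four-membered ring of C1, C7, C6 and O5. On the right stand two: the ketene `C=C=O` and the aldehyde `O=CC1CC1`, which bears the cyclopropyl group on its carbonyl carbon.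

Which bonds are gone? C7-C1 breaks and O5-C6 breaks, and the ring opens into these two molecules.

What is new on the product side? No pair of atoms is newly joined. C1-O5 rises to a double bond, the carbonyl group of the aldehyde, and C7-C6 rises to a double bond, the carbon-carbon bond of the ketene, with C7 as its methylene end.

Each reaction energy is taken between the separate, relaxed molecules of the two sides; both levels are run on one set of geometries, from B3LYP-D3(BJ)/def2-SVP; all energies are electronic energies in the gas phase. This step's reaction energy is 24.3 kcal/mol at B3LYP/def2-SVP and 28.4 kcal/mol at B3LYP-D3(BJ)/def2-SVP; that is a shift of +4.1 kcal/mol. In this class, with 167 steps counted, the shift has its median at +5.4 kcal/mol; +3.8 kcal/mol to +6.6 kcal/mol holds eight of ten; this step, one of those counted, lies inside that span. On a further step of the class, its reaction energy at B3LYP/def2-SVP plus 5.4 kcal/mol stands for the one at B3LYP-D3(BJ)/def2-SVP, usually to within 1.6 kcal/mol, that span's farthest reach from its median; it is the shift's spread that the margin measures: how near either level comes to the true value is another matter. Worked on this step, 24.3 kcal/mol plus 5.4 kcal/mol makes 29.7 kcal/mol, where B3LYP-D3(BJ)/def2-SVP gives 28.4 kcal/mol, a gap of 1.3 kcal/mol, inside the margin.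

How often such an estimate holds was counted on some computed cases of the class; for further cases it may hold less often.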